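Which of the two new bonds in this step has got further by the time the saddle point is reached?

The step as drawn is `CCC[N:10]=[C:9]=[N:1]C.[O:7]=[CH:8][OH:6]>>CCC/[N:10]=[C:9](/[NH:1]C)[O:7][CH:8]=[O:6]`. As drawn, from left to right, this step is an addition of a carboxylic acid to a carbodiimide over a ring of six, giving the O-acylisourea. To keep the two molecules apart by name, partner A is `CCC[N:10]=[C:9]=[N:1]C`, which bears N1, C9 and N10, and partner B is `[O:7]=[CH:8][OH:6]`, which bears H6, O6, O7 and C8.

Start with what the drawing gives. C9 is the central carbon of the chain of three atoms, with N1 on one side and N10 on the other. N1 carries a methyl group and N10 a propyl chain. C8 carries one hydrogen and two oxygens: O7 is the double-bonded one, and O6 holds H6.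

Two bonds have to form, N1-H6 and C9-O7, and one has to break, O6-H6. The drawing also moves the double bonds around: N1-C9 drops to a single bond, O7-C8 drops to a single bond, and C8-O6 rises to a double bond. The drawing leaves the timing open. Does H6 cross from O6 to N1 over the same stretch of path in which O7 closes on C9, or does one event run ahead of the other?

Partner B comes in with O6-H6 measuring 1.01 Å at the reactant end of the path. The saddle point shows 1.13 Å for N1-H6 and 2.14 Å for C9-O7 and 1.41 Å for O6-H6 at the transition state. The finished molecule carries N1-H6 measuring 1.02 Å at the product end of the path and C9-O7 measuring 1.42 Å.

To say how far each bond has come, a yardstick is needed: by bond order is meant the Wiberg bond order in the IAO basis, by charge the IAO charge, at B3LYP-D3(BJ)/def2-SVP. On that yardstick, N1-H6 stands at 65% of its change in bond order at the transition state, and O6-H6 stands at 66% of its change in bond order. For the bond between the two heavy atoms, C9-O7 stands at 22% of its change in bond order. Along the path O6-H6 and N1-H6 change together, while along the path C9-O7 lags behind N1-H6.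

Where does that place the saddle point between the two ends? The three forming and breaking bonds have made 51% of their change in bond order on average at the transition state, and the transition state is central. The path has a single stage.

Which way does charge travel while all this happens? Partner A has given up 0.27 e of charge at the transition state, and partner B has taken up 0.27 e of charge at the transition state. And the frontier orbitals? The gap from the HOMO of partner A to the LUMO of partner B at B3LYP-D3(BJ)/def2-SVP, 6.5 eV, is smaller than the gap from the HOMO of partner B to the LUMO of partner A at B3LYP-D3(BJ)/def2-SVP, 8.8 eV.

What does it cost to bend each molecule into shape, and which one pays the larger bill? Now for the energies: here the level is ωB97M-V/def2-TZVP//B3LYP-D3(BJ)/def2-SVP in the gas phase, energies are told in electronic energy and a barrier is measured from the complex of the two partners, save where something else is named. The electronic distortion energy of partner B at B3LYP-D3(BJ)/def2-SVP in the gas phase, 48.2 kcal/mol, is larger than that of partner A, 15.5 kcal/mol. Against that bill stands an electronic interaction energy of -64.3 kcal/mol between the two distorted partners at the transition state at B3LYP-D3(BJ)/def2-SVP in the gas phase.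

How high is the climb for the whole step? The calculation gives a barrier that comes to 16.8 kcal/mol in electronic energy above the complex of the two partners at ωB97M-V/def2-TZVP//B3LYP-D3(BJ)/def2-SVP in the gas phase.

And where does the step end? The path finishes with a reaction energy of -6.6 kcal/mol in electronic energy between the minima at the two ends of the path at ωB97M-V/def2-TZVP//B3LYP-D3(BJ)/def2-SVP in the gas phase.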